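`C[Si](C)(C)[C:6]([CH2:3][C@H:7](F)[CH:8]=[CH2:4])=[CH2:9]`

Which groups sit on or next to the reacting atoms? The trimethylsilyl group sits on C6, which is joined to C3 and carries the methylene end C9 through a double bond. The fluorine sits on C7, which lies between C3 and the vinyl carbon C8, and the methylene end of that vinyl group is C4. The step as drawn is `C[Si](C)(C)[C:6]([CH2:3][C@H:7](F)[CH:8]=[CH2:4])=[CH2:9]>>C[Si](C)(C)[C:6](=[CH2:3])[CH2:9][CH2:4]/[CH:8]=[CH:7]/F`.

What changes between the two sides? The bond C4-C9 forms and C7-C3 breaks. C8-C7 and C3-C6 each rise to a double bond, while C4-C8 and C6-C9 each drop to a single bond. At the transition state the reacting atoms form a ring of six atoms, a chair. As drawn, from left to right, this step is a Cope rearrangement.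

How high should the barrier be? The forecaster reasoned that a silicon substituent on C6 would stabilize radical-like character and lower the barrier slightly relative to the unsubstituted parent diene. The forecaster argued that the fluorine on C7 would polarize the bond to C3 and weaken it. The forecaster concluded that the barrier should stand somewhat below that of the parent.

What should the energy balance of the step be? The forecaster judged that the more substituted internal double bond should be worth some energy. The forecaster argued that fluorine moved onto a vinylic carbon should be mildly favourable. The forecaster concluded that the step should be moderately exothermic.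

What does the calculation say about the barrier? Unless something else is named, barriers are counted from the reactant at its lowest located minimum and given in electronic energy, in the gas phase, at ωB97M-V/def2-TZVP//B3LYP-D3(BJ)/def2-SVP. The calculation gives a barrier of 39.2 kcal/mol above the reactant at its lowest located minimum, in electronic energy at ωB97M-V/def2-TZVP//B3LYP-D3(BJ)/def2-SVP in the gas phase. The blind forecast of 30.0 kcal/mol for the barrier in electronic energy above the reactant at its lowest located minimum at ωB97M-V/def2-TZVP//B3LYP-D3(BJ)/def2-SVP in the gas phase was 9.2 kcal/mol too low.

What happens to that number as the kind of energy changes? Next comes a barrier of 38.2 kcal/mol above the reactant at its lowest located minimum, in electronic energy with zero-point energy at ωB97M-V/def2-TZVP//B3LYP-D3(BJ)/def2-SVP in the gas phase. The enthalpy step yields a barrier of 37.6 kcal/mol above the reactant at its lowest located minimum, in enthalpy at ωB97M-V/def2-TZVP//B3LYP-D3(BJ)/def2-SVP in the gas phase.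

The free energy of activation is the Gibbs free energy of the saddle point minus that of the reactant, the quantity that enters the rate of the step. Its first value is a barrier of 39.1 kcal/mol above the reactant at its lowest located minimum, in free energy (harmonic, 1 atm) at ωB97M-V/def2-TZVP//B3LYP-D3(BJ)/def2-SVP in the gas phase. Treating the low modes differently yields a barrier of 38.8 kcal/mol above the reactant at its lowest located minimum, in free energy (low modes after Grimme, 1 atm) at ωB97M-V/def2-TZVP//B3LYP-D3(BJ)/def2-SVP in the gas phase. Changing the standard state yields a barrier of 38.8 kcal/mol above the reactant at its lowest located minimum, in free energy (low modes after Grimme, 1 M) at ωB97M-V/def2-TZVP//B3LYP-D3(BJ)/def2-SVP in the gas phase.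

From where is the barrier counted? The minimum at the reactant end of the path is a starting point of its own, and from it the climb comes out as a barrier of 38.4 kcal/mol above the minimum at the reactant end of the path, in electronic energy at ωB97M-V/def2-TZVP//B3LYP-D3(BJ)/def2-SVP in the gas phase.

Where does the step lead? The path shows a reaction energy that comes to 1.2 kcal/mol between the minima at the two ends of the path, in electronic energy at ωB97M-V/def2-TZVP//B3LYP-D3(BJ)/def2-SVP in the gas phase. The step has a reaction energy that comes to 1.8 kcal/mol between the reactant and the product, each at its lowest located minimum, in electronic energy at ωB97M-V/def2-TZVP//B3LYP-D3(BJ)/def2-SVP in the gas phase. The calculation reports a reaction energy that comes to 0.0 kcal/mol between the minima at the two ends of the path, in electronic energy at B3LYP-D3(BJ)/def2-SVP in the gas phase. The blind forecast of -5.0 kcal/mol for the reaction energy in electronic energy between the reactant and the product, each at its lowest located minimum at ωB97M-V/def2-TZVP//B3LYP-D3(BJ)/def2-SVP in the gas phase was 6.8 kcal/mol too low.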